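The bonds to be made in the step `[H]/N=C\[C:5]([C:9]#N)(/[CH:8]=[N:6]/[H])[NH2:3]>>[H]/N=C\[C:5]([CH:8]([C:9]#N)[NH2:6])=[N:3]/[H]` are C8-C9 and N6-H3, and the bonds to be broken are C5-C9 and N3-H3. By its class are meant the steps of two public data sets, computed anew, that share its pattern of bonds formed, broken and changed in order between the same elements. One molecule gives one molecule here: the reactant and the product are isomers, both neutral as drawn and both open-chain. The reactant has a central carbon, C5, that bears no hydrogen and carries four groups. These are an amino group with nitrogen N3, a cyano group attached through C9, an iminomethyl group with carbon C8 and nitrogen N6, and a second iminomethyl group that carries no label. N3 bears two hydrogens, and H3 is one of them. C8 bears one hydrogen and N6 bears one hydrogen, and the unlabelled iminomethyl group likewise has one hydrogen on its carbon and one on its nitrogen. Two shifts make up the step: the cyano group passes from C5 to the neighbouring C8, and H3 passes from N3 to N6. The cyano group stays intact, with its carbon-nitrogen triple bond drawn on both sides of the arrow. C5-N3 rises to a double bond and C8-N6 drops to a single bond. At the saddle point the reacting atoms C5, C9, C8, N6, H3 and N3 form a ring of six atoms. New in the product are an amino group on C8, with N6 now bearing two hydrogens, and an imine at C5, with N3 now bearing one; C8 also holds the cyano group and its one hydrogen, while the unlabelled iminomethyl group stays on C5 as drawn. Barriers from the minimum at the reactant end of the path, in electronic energy, in the gas phase, on geometries optimised at B3LYP-D3(BJ)/def2-SVP. 53.1 kcal/mol at M06-2X/def2-TZVP, 53.3 kcal/mol at ωB97M-V/def2-TZVP: this step's barrier moves by +0.2 kcal/mol between the two. For that change the class's median is +0.7 kcal/mol over 42 steps computed alike; eight of ten lie between -0.6 kcal/mol and +1.6 kcal/mol; this step lies inside that span. What to allow for on a next step of this class computed alike: 1.3 kcal/mol around the barrier at M06-2X/def2-TZVP with the class's median added, as in eight of ten or more of these steps. This step's own sum, 53.8 kcal/mol, misses its barrier at ωB97M-V/def2-TZVP by 0.5 kcal/mol: within the allowance; with nothing added the two barriers lie 0.2 kcal/mol apart; this step is itself among the 42 steps counted.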